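In `C[C@H:1]1[CH:6]=[C:4](Cl)[CH2:9][O:7][C:3]1=O>>C/[CH:1]=[CH:6]/[C:4](Cl)=[CH2:9].O=[C:3]=[O:7]` two bonds have to break, C1-C3 and C9-O7, and no pair of atoms that stands apart in the reactant ends up bonded in the products. As drawn, from left to right, this step is a retro-hetero-Diels-Alder loss of carbon dioxide from a 3,6-dihydro-2-pyranone to a diene. The reactant is a six-membered ring of five carbons and one oxygen, running from C1 to C6, C4, C9, O7 and C3 and back to C1. C1 is a stereocentre and bears a methyl group and one hydrogen. C6 bears one hydrogen and is joined to C4 by the one carbon-carbon double bond of the ring. C4 bears the chlorine. C9 is a methylene carbon between C4 and the ring oxygen O7. C3 is the carbonyl carbon of a cyclic ester: it bears an exocyclic oxygen and is tied to O7 on one side and to C1 on the other. The ring carries no other substituent. C3 and O7 are neighbours, and the two bonds that break are the ones that tie this pair to the rest of the ring, C1-C3 on the carbon side and C9-O7 on the oxygen side. O7-C3 rises to a double bond, and C3 leaves with its two oxygens as carbon dioxide. In the diene, C1-C6 rises to a double bond, drawn trans, with the methyl group on C1 and C4 on C6. C4-C9 rises to a double bond, which makes C9 a terminal methylene, and C6-C4 drops to a single bond. C4 still bears the chlorine, and the stereocentre at C1 is gone. Barriers from the reactant at its lowest located minimum, in electronic energy, in the gas phase, on geometries optimised at B3LYP-D3(BJ)/def2-SVP. The barrier of this step: 41.0 kcal/mol at B3LYP-D3(BJ)/def2-SVP; 38.2 kcal/mol at B3LYP-D3(BJ)/def2-TZVP; the move, -2.8 kcal/mol. That move has a median of -2.9 kcal/mol in its class (476 steps computed alike) and runs from -3.5 kcal/mol to -2.3 kcal/mol in eight of ten: this step lies inside that span. In eight of ten or more of these steps the class's median, added to the barrier at B3LYP-D3(BJ)/def2-SVP, gave the barrier at B3LYP-D3(BJ)/def2-TZVP to within 0.6 kcal/mol: on a next step of the class computed alike allow for that much. For this step too the sum came within the allowance: 38.1 kcal/mol, 0.1 kcal/mol from its barrier at B3LYP-D3(BJ)/def2-TZVP.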